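`c1ccc([C:8]#[N+:4][CH2-:5])cc1.C/[CH:9]=[CH:1]\CC#N`

Exam question: trace the reaction drawn below along its path, from the two partners to the ring, naming the bonds that change, and state the height of its barrier.

The bonds that have to be made are C8-C1 and C5-C9, and no bond is drawn as breaking: `c1ccc([C:8]#[N+:4][CH2-:5])cc1.C/[CH:9]=[CH:1]\CC#N>>C[C@@H:9]1[CH2:5][N:4]=[C:8](c2ccccc2)[C@@H:1]1CC#N`. In one partner, `c1ccc([C:8]#[N+:4][CH2-:5])cc1`, the reacting unit is the chain of C8, N4 and C5: C8 carries the phenyl ring, N4 bears the formal positive charge and C5 is a methylene end with the formal negative charge. In the other partner, `C/[CH:9]=[CH:1]\CC#N`, the double bond joins C9, which carries the methyl group, to C1, which carries the cyanomethyl group. New bonds join the ends of the chain to the two alkene carbons: C8 goes to C1, C5 goes to C9, C1-C9 drops to a single bond, and C8-N4 drops from a triple to a double bond. The drawn product, `C[C@@H:9]1[CH2:5][N:4]=[C:8](c2ccccc2)[C@@H:1]1CC#N`, holds a five-membered ring of four carbons and one nitrogen. The methyl group and the cyanomethyl group end up on neighbouring ring carbons, C9 and C1.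

The step drawn here, read from left to right, is a 1,3-dipolar cycloaddition of a nitrile ylide to an alkene.

For the bonds, the bond orders are of Wiberg's kind, in the IAO basis. Three questions stay open: where the transition state lies, how high the barrier stands, and how far the two forming bonds have come there. For the energies, the setting, unless another is named: electronic energy, B3LYP-D3(BJ)/def2-SVP, the gas phase, with a barrier measured from the complex of the two partners.

The atoms to watch along the path are C8 with C1 and C5 with C9. In the calculation, 26% into the stretch of the path in which the bonds change, the electronic energy at B3LYP-D3(BJ)/def2-SVP in the gas phase stands at 9.3 kcal/mol above the complex of the two partners; C8-C1 is 2.53 Å long (bond order 0.13), C5-C9 is 2.64 Å long (0.14).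

Where does the transition state lie? The transition state comes at 38% of the stretch of the path in which the bonds change.

How high is the barrier at that saddle point? The calculation gives a 10.4 kcal/mol barrier at B3LYP-D3(BJ)/def2-SVP in the gas phase, in electronic energy, above the complex of the two partners. Beside it stands a 12.7 kcal/mol barrier at ωB97M-V/def2-TZVP//B3LYP-D3(BJ)/def2-SVP in the gas phase, in electronic energy, above the complex of the two partners.

How far have the two forming bonds, C8-C1 and C5-C9, come at the transition state? At the transition state the two forming bonds stand, on average, at 24% of their change in bond order; under 40% counts as early and over 60% as late, so it is early; the per cent of the stretch measures something else, the place on the way.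

Along the path the bonds change in one stage. The pairs C8 with C1 and C5 with C9 are the atoms to read once again. Next on the path, 74% into the stretch of the path in which the bonds change, the electronic energy at B3LYP-D3(BJ)/def2-SVP in the gas phase stands at 13.1 kcal/mol below the complex of the two partners; C8-C1 is 2.03 Å long (bond order 0.70), C5-C9 is 1.93 Å long (0.79). At 74% of that stretch the path is not yet at its end: the energy there lies 50.1 kcal/mol above the minimum at the product end of the path. The step has a -63.2 kcal/mol reaction energy at B3LYP-D3(BJ)/def2-SVP in the gas phase, in electronic energy, between the minima at the two ends of the path. This step's reaction energy is better taken from ωB97M-V/def2-TZVP, which on the same geometries gives -70.6 kcal/mol.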